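Each of these molecules is built from a benzopyranone, a six-membered oxygen ring with a carbonyl group fused to a benzene ring, and a separate six-membered benzene ring. A single bond joins the separate ring to the carbon of the oxygen ring that stands next to the carbonyl carbon. In `O(C)c1c[c:6]([OH:1])[c:10]([cH:5]c1)-[c:9]1[c:7](c2c(o[c:4]1[CH2:8]O)cccc2)=O`, compound P, that bond is C9-C10, the separate ring also carries a methoxy group, and the fused benzene ring carries no group. In `o1[c:19]([c:15]([c:18](=[O:13])c2ccc(cc21)O)-[c:11]1[c:14]([Cl:17])ccc[cH:22]1)[C:20]([F:12])([F:21])F`, compound Q, that bond is C11-C15, and a hydroxy group sits on the fused benzene ring. Each shows the passage of two joined aromatic rings through one plane. The two axes share a good deal: on the oxygen-ring side each has a carbonyl carbon on one flank and a carbon bonded to the ring oxygen on the other, and on the benzene side each has one flank carbon carrying hydrogen. Both geometries and energies are those of a neural network potential named OrbMol v2. The difference lies in the remaining flanks. The carbon bonded to the ring oxygen carries a hydroxymethyl group in the first molecule and a trifluoromethyl group in the second, and the last benzene flank carries a hydroxy group in the first and a chlorine in the second. As the rings pass through one plane, flank atoms of one ring come face to face with flank atoms of the other. Which pairing does each molecule take at the top?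

Of the four atoms beside the axis of compound P, C7 bears a carbonyl oxygen, C4 bears a methylene carbon, C5 bears a hydrogen and C6 bears a hydroxy group. In the flat form of compound P C4 lines up with C5, and C7 with C6. With that layout in hand, the energies can be read. Values are gas-phase electronic energy, measured from the first minimum. The path crosses a saddle point 17.9 kcal/mol above the start for compound P. Each barrier comes from one starting conformer only. The step of compound P ends 3.2 kcal/mol above its start. The twist about C9-C10 of compound P goes from about 50° before the turn to 4° in the transition structure and to about 55° after the turn. At the transition state, where C4 of compound P meets C5, H8···H5 is down to 1.85 Å. The hydroxymethyl carbon C8 hangs from the oxygen ring and the hydroxy oxygen O1 from the benzene ring, both on flanks of the axis. C4-C8 of compound P turns as well on the way, and the group joined through C6-O1 of compound P turns as well.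

The second molecule places its chlorine and its trifluoromethyl group on different rings. Around C11-C15 of compound Q, C14 bears a chlorine, C22 bears a hydrogen, C19 bears a trifluoromethyl group and C18 bears a carbonyl oxygen. In the flat form of compound Q C14 lines up with C18, and C22 with C19. Its path runs through a climb of 28.0 kcal/mol to the saddle point for compound Q. The end minus the start of compound Q is 0.0 kcal/mol, too little to call one the lower. The angle between the two ring planes of compound Q moves from about 75° through 5° at the transition state to about 75°. The torsion angle C14-C11-C15-C19 of compound Q is 176° at the saddle point. At the transition state, where C14 of compound Q meets C18, Cl17···O13 is down to 2.76 Å. At the transition state, where C22 of compound Q meets C19, H22···F21 is down to 2.16 Å. C11-C15 of compound Q goes from 1.48 Å before the turn to 1.49 Å in the transition state and to 1.48 Å after the turn. Before the turn the angle C14-C11-C15 of compound Q is 121°, at the transition state 127°, after the turn 121°. The trifluoromethyl carbon C20 hangs from C19 with its three fluorines. A turn about C19-C20 of compound Q comes with the motion. At the transition state the dihedral angle C15-C19-C20-F12 of compound Q comes to -142°.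

Both climbs come from the same treatment. The potential was trained to match ωB97M-V/def2-TZVPD. Set side by side, which axis asks for the greater climb? Compound Q has the higher barrier, 10.1 kcal/mol above that of compound P. The methoxy group of the first molecule and the hydroxy group on the fused ring of the second lie remote from the axis. The molecules differ in more than the groups beside the axis. The flank pairings given above belong to the paths as computed. One way over the top was found for each molecule, and more may exist.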